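Two bonds have to be made and two have to be broken in `CC(C[CH2:5][CH:7](C)[NH2:9])[N:8]=[O:2]>>CC1C[CH2:5][N:8]1[OH:2].[H]/[N:9]=[CH:7]\C`. C5-N8 forms and O2-H9 forms, while C7-C5 breaks and N9-H9 breaks. Two further bonds change along the way: C7-N9 rises to a double bond, and N8-O2 drops to a single bond. H9 therefore travels from N9 to O2, and C5 leaves C7 for N8. One product, `CC1C[CH2:5][N:8]1[OH:2]`, holds a four-membered ring, closed by C5-N8; the other, `[H]/[N:9]=[CH:7]\C`, carries the former C7-N9 unit with its methyl group.

The drawn structures settle which atoms change partners, and they settle no energy. What has to be known next is where the geometries come from. The saddle point, at which the reacting atoms form a ring of six atoms, and the minima on both sides were optimised at B3LYP-D3(BJ)/def2-SVP; every other level here is a single point on those geometries. How high is the barrier at that level? What height do M06-2X/def2-TZVP and ωB97M-V/def2-TZVP give? And how far does each of these two stand from the number of the geometry's own level?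

To fix the terms, unless something else is named, an energy here is an electronic energy at B3LYP-D3(BJ)/def2-SVP in the gas phase, and a barrier is counted from the minimum at the reactant end of the path. The calculation starts with a barrier in electronic energy above the minimum at the reactant end of the path at B3LYP-D3(BJ)/def2-SVP in the gas phase that comes to 65.4 kcal/mol. Next comes a barrier in electronic energy above the minimum at the reactant end of the path at M06-2X/def2-TZVP//B3LYP-D3(BJ)/def2-SVP in the gas phase that comes to 75.4 kcal/mol. The third number is a barrier in electronic energy above the minimum at the reactant end of the path at ωB97M-V/def2-TZVP//B3LYP-D3(BJ)/def2-SVP in the gas phase that comes to 75.4 kcal/mol.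

Now the two ends of the path: how much energy lies between them? The optimised minima yield a reaction energy in electronic energy between the minima at the two ends of the path at B3LYP-D3(BJ)/def2-SVP in the gas phase that comes to 10.7 kcal/mol. The single points add a reaction energy in electronic energy between the minima at the two ends of the path at M06-2X/def2-TZVP//B3LYP-D3(BJ)/def2-SVP in the gas phase that comes to 11.5 kcal/mol. Beside it stands a reaction energy in electronic energy between the minima at the two ends of the path at ωB97M-V/def2-TZVP//B3LYP-D3(BJ)/def2-SVP in the gas phase that comes to 11.7 kcal/mol.

That leaves the size of each shift in the barrier, and a careful reader asks for it level by level. Taking the levels in the same order, set against B3LYP-D3(BJ)/def2-SVP, M06-2X/def2-TZVP//B3LYP-D3(BJ)/def2-SVP raises the barrier, counted from the minimum at the reactant end of the path, by 10.0 kcal/mol, both in electronic energy in the gas phase. For the remaining single point, set against B3LYP-D3(BJ)/def2-SVP, ωB97M-V/def2-TZVP//B3LYP-D3(BJ)/def2-SVP raises the barrier, counted from the minimum at the reactant end of the path, by 10.1 kcal/mol, both in electronic energy in the gas phase.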